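What bonds change in the step `COC/[N:6]=[CH:1]/[CH:3]=[CH:2]\[CH3:9]>>COC[NH:6]/[CH:1]=[CH:3]\[CH:2]=[CH2:9]`, and how high is its barrier? The step drawn here, read from left to right, is a [1,5] sigmatropic shift of hydrogen from a methyl group, cis to the imine carbon and facing the lone pair of nitrogen, to the nitrogen of a 1-azadiene, giving a dienamine. In the reactant `[CH3:9]/[CH:2]=[CH:3]\[CH:1]=[N:6]\COC`, N6 carries a methoxymethyl group and a double bond to C1. C1 bears one hydrogen and is joined to C3. C3 has a double bond to C2, and C2 bears the methyl carbon C9, which holds H9 among its three hydrogens. The chain from N6 to C9 has five heavy atoms, and H9 passes from one end of it to the other. The H9-C9 bond breaks and the H9-N6 bond forms. C1-N6 drops to a single bond, and C2-C3 drops to a single bond. C3-C1 rises to a double bond, and C9-C2 rises to a double bond. In the product `[CH2:9]=[CH:2]/[CH:3]=[CH:1]\[NH:6]COC`, N6 bears the former H9 beside the methoxymethyl group, and C9 is a methylene end. Counted from the reactant at its lowest located minimum: electronic energies, gas phase, geometries from B3LYP-D3(BJ)/def2-SVP throughout. 29.8 kcal/mol at M06-2X/def2-TZVP, 30.2 kcal/mol at ωB97M-V/def2-TZVP: this step's barrier moves by +0.4 kcal/mol between the two. Computed alike, 193 steps of its class show a median move of +0.5 kcal/mol; between +0.2 kcal/mol and +0.8 kcal/mol fall eight of ten moves: this step lies inside that span. In eight of ten or more of these steps the class's median, added to the barrier at M06-2X/def2-TZVP, gave the barrier at ωB97M-V/def2-TZVP to within 0.3 kcal/mol: on a next step of the class computed alike allow for that much. On this step itself the barrier at M06-2X/def2-TZVP lies 0.4 kcal/mol from the one at ωB97M-V/def2-TZVP; the median added brings it to 30.3 kcal/mol, 0.1 kcal/mol away: within the allowance. This step does not belong to the 193 steps counted.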